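What sits on the reacting atoms in `c1coc(C[N:9]2CCCC2)c1.N#C[CH2:4][Br:2]>>N#C[CH2:4][N+:9]1(Cc2ccco2)CCCC1.[Br-:2]`? The left-hand molecule holds a saturated five-membered ring of one nitrogen and four carbons. That nitrogen, N9, also bears a methylene group leading to a furan ring. C4 is a methylene carbon bonded to Br2 and to the cyano group. Which bonds must change? N9-C4 forms and C4-Br2 breaks, which leaves N9 with four carbon neighbours and a positive charge, beside a free bromide ion. The step drawn here, read from left to right, is a Menshutkin reaction (an amine with an alkyl halide).

What could be said about the height of this step from the drawing alone? From these structures the forecaster reasoned that the cyano group on C4 was the decisive feature. It expected that group to polarize the carbon-bromine bond and to make the molecule more reactive than a simple primary bromide. The forecaster judged the ring nitrogen a strong nucleophile. Bromide was expected to be a good leaving group. The barrier should therefore lie below that of a plain alkyl bromide with a tertiary amine. The reaction was expected to be downhill because a strong carbon-nitrogen bond would replace a weaker carbon-bromine bond. The forecaster reasoned that the cyanomethyl group would leave the cation less stabilized than an ordinary alkylammonium. It expected that to hold the reaction energy back from a very large negative value.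

Which number deserves the name barrier? The terms come first: unless something else is named, an energy here is an electronic energy at ωB97M-V/def2-TZVP on geometries from B3LYP-D3(BJ)/ma-def2-SVP (with p functions on hydrogen) in a conductor-like polarizable continuum model of acetonitrile, and a barrier is counted from the separated molecules; the geometries were optimised in that medium too. The saddle point has a 10.1 kcal/mol barrier in electronic energy above the separated molecules at ωB97M-V/def2-TZVP//B3LYP-D3(BJ)/ma-def2-SVP (with p functions on hydrogen) in a conductor-like polarizable continuum model of acetonitrile. For this climb, the blind forecast of 15.0 kcal/mol for the barrier in electronic energy above the separated molecules at ωB97M-V/def2-TZVP//B3LYP-D3(BJ)/ma-def2-SVP (with p functions on hydrogen) in a conductor-like polarizable continuum model of acetonitrile was 4.9 kcal/mol too high.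

Is the bare electronic energy enough? Zero-point energy is the vibrational energy that a molecule keeps even in its lowest state. With that term included, the calculation shows an 11.3 kcal/mol barrier in electronic energy with zero-point energy above the separated molecules at ωB97M-V/def2-TZVP//B3LYP-D3(BJ)/ma-def2-SVP (with p functions on hydrogen) in a conductor-like polarizable continuum model of acetonitrile. Enthalpy comes next, with an 11.3 kcal/mol barrier in enthalpy above the separated molecules at ωB97M-V/def2-TZVP//B3LYP-D3(BJ)/ma-def2-SVP (with p functions on hydrogen) in a conductor-like polarizable continuum model of acetonitrile. Free energy is the next question, and the answer is a 23.5 kcal/mol barrier in free energy (harmonic, 1 atm) above the separated molecules at ωB97M-V/def2-TZVP//B3LYP-D3(BJ)/ma-def2-SVP (with p functions on hydrogen) in a conductor-like polarizable continuum model of acetonitrile. Treating the low modes separately brings a 24.5 kcal/mol barrier in free energy (low modes after Grimme, 1 atm) above the separated molecules at ωB97M-V/def2-TZVP//B3LYP-D3(BJ)/ma-def2-SVP (with p functions on hydrogen) in a conductor-like polarizable continuum model of acetonitrile. What does the standard state do? The harmonic route arrives at a 21.6 kcal/mol barrier in free energy (harmonic, 1 M) above the separated molecules at ωB97M-V/def2-TZVP//B3LYP-D3(BJ)/ma-def2-SVP (with p functions on hydrogen) in a conductor-like polarizable continuum model of acetonitrile. The route with treated low modes arrives at a 22.6 kcal/mol barrier in free energy (low modes after Grimme, 1 M) above the separated molecules at ωB97M-V/def2-TZVP//B3LYP-D3(BJ)/ma-def2-SVP (with p functions on hydrogen) in a conductor-like polarizable continuum model of acetonitrile.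

All of these start from the separated molecules. What if the two partners meet first? The minimum at the reactant end of the path is then a starting point of its own. From that complex the calculation finds a 16.0 kcal/mol barrier in electronic energy above the complex of the two partners at ωB97M-V/def2-TZVP//B3LYP-D3(BJ)/ma-def2-SVP (with p functions on hydrogen) in a conductor-like polarizable continuum model of acetonitrile. The same complex serves as the zero for a 17.8 kcal/mol barrier in free energy (harmonic, 1 atm) above the complex of the two partners at ωB97M-V/def2-TZVP//B3LYP-D3(BJ)/ma-def2-SVP (with p functions on hydrogen) in a conductor-like polarizable continuum model of acetonitrile. With the low modes treated separately, it serves for a 17.1 kcal/mol barrier in free energy (low modes after Grimme, 1 atm) above the complex of the two partners at ωB97M-V/def2-TZVP//B3LYP-D3(BJ)/ma-def2-SVP (with p functions on hydrogen) in a conductor-like polarizable continuum model of acetonitrile. How far apart do the two zeros lie? Counted from the complex of the two partners the barrier in electronic energy at B3LYP-D3(BJ)/ma-def2-SVP (with p functions on hydrogen) in a conductor-like polarizable continuum model of acetonitrile is 7.7 kcal/mol higher than counted from the separated molecules. The depth of the complex is no sharp number here: in a double-zeta basis close partners borrow each other's basis functions, and that lowers both the complex and the transition state by a few kcal/mol against the separated molecules.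

Where does the step lead? The calculation arrives at a reaction energy in electronic energy between the separate, relaxed molecules of the two sides at ωB97M-V/def2-TZVP//B3LYP-D3(BJ)/ma-def2-SVP (with p functions on hydrogen) in a conductor-like polarizable continuum model of acetonitrile that comes to -21.2 kcal/mol. The blind forecast of -17.0 kcal/mol for the reaction energy in electronic energy between the separate, relaxed molecules of the two sides at ωB97M-V/def2-TZVP//B3LYP-D3(BJ)/ma-def2-SVP (with p functions on hydrogen) in a conductor-like polarizable continuum model of acetonitrile was 4.2 kcal/mol too high. The path ends with a reaction energy in electronic energy between the minima at the two ends of the path at ωB97M-V/def2-TZVP//B3LYP-D3(BJ)/ma-def2-SVP (with p functions on hydrogen) in a conductor-like polarizable continuum model of acetonitrile that comes to -22.7 kcal/mol. A further count gives a reaction energy in electronic energy between the minima at the two ends of the path at B3LYP-D3(BJ)/ma-def2-SVP (with p functions on hydrogen) in a conductor-like polarizable continuum model of acetonitrile that comes to -23.9 kcal/mol.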